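I start at the reactant end, with every bond as drawn. One partner is `CC[C:8](C)=[N+:5]=[N-:9]`. C8 carries an ethyl group and a methyl group and is double-bonded to N5. N5 has the formal positive charge. N9 is the terminal nitrogen and has the formal negative charge. The other partner is `CC(=O)O[CH:2]=[CH2:1]`. C1 is the methylene end of the alkene. C2 carries the acetoxy group through oxygen.

Now the product, `CC[C@@:8]1(C)[N:5]=[N:9][CH2:1][C@H:2]1OC(C)=O`. I walk round its ring: C8, N5, N9, C1, C2, back to C8. Five atoms. So I can list what has to happen. C8-C2 forms. N9-C1 forms. C8-N5 drops to a single bond. C2-C1 drops to a single bond. The whole change reads `CC[C:8](C)=[N+:5]=[N-:9].CC(=O)O[CH:2]=[CH2:1]>>CC[C@@:8]1(C)[N:5]=[N:9][CH2:1][C@H:2]1OC(C)=O`. C8 and C2 both end up as stereocentres in the ring.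

The reacting atoms form a ring of five atoms at the transition state. That much I take as fixed. What is still open? Is there one stage or are there several? Where on the path does the transition state lie? How high is it? How long are the two new bonds there, and what are their bond orders?

I need conventions before I touch any number. For energies: unless something else is named, an energy here is an electronic energy at B3LYP-D3(BJ)/def2-SVP in the gas phase, and a barrier is counted from the complex of the two partners. For the bonding: the bond orders are of Wiberg's kind, in the IAO basis and the charges are IAO charges.

The shape of the path is my opening question, and in the calculation the path runs in one stage. I have one saddle point to find.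

I go to the top of the profile and look at the two contacts that close the ring, carbon to carbon on one side, nitrogen to carbon on the other. The computed path says that at 40% of the stretch of the path in which the bonds change the electronic energy at B3LYP-D3(BJ)/def2-SVP in the gas phase is 14.5 kcal/mol above the complex of the two partners, with C8-C2 at 2.25 Å (bond order 0.34), N9-C1 at 2.24 Å (0.32). On the position, judged by how far the bond changes have come, the transition state is early.

How high is that, stated as a barrier? The geometry's own level gives a 14.5 kcal/mol barrier in electronic energy above the complex of the two partners at B3LYP-D3(BJ)/def2-SVP in the gas phase. A single-point energy on the same geometry gives a 16.1 kcal/mol barrier in electronic energy above the complex of the two partners at ωB97M-V/def2-TZVP//B3LYP-D3(BJ)/def2-SVP in the gas phase.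

Next I ask where each new bond reaches its midpoint. For the carbon-carbon contact, C8-C2 is half changed at 50% of the stretch of the path in which the bonds change. For the nitrogen-carbon contact, N9-C1 is half changed at 53% of that stretch.

I move on past the saddle point, toward the ring. What do I look at now? The same two distances again, and the energy against the complex. I want to see where the atoms stand close to the product end of the stretch. There, in the optimised path, at 97% of the stretch of the path in which the bonds change the electronic energy at B3LYP-D3(BJ)/def2-SVP in the gas phase is 20.8 kcal/mol below the complex of the two partners, with C8-C2 at 1.67 Å (bond order 0.90), N9-C1 at 1.63 Å (0.91).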